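`Fc1ccccc1[C:2]1=[CH:9][C@H:1]2O[C@@H:3]1[CH:7]=[CH:5]2`

The bonds to settle are C1-C9 and C3-C2, with C1-C5, C7-C3, C2-C9 and C5-C7 beside them, all in `Fc1ccccc1[C:2]1=[CH:9][C@H:1]2O[C@@H:3]1[CH:7]=[CH:5]2>>Fc1ccccc1[C:2]#[CH:9].o1[cH:1][cH:5][cH:7][cH:3]1`. The step drawn here, read from left to right, is a retro-Diels-Alder loss of an alkyne from a 7-oxanorbornadiene to a furan. The left side is one molecule, a bicyclic ether built on a six-membered carbon ring. An oxygen bridge spans that ring from C1 to C3, and the double bonds of the ring are C2-C9 and C5-C7. The right side is two molecules: a terminal alkyne on a benzene ring that carries fluorine, and furan, the plain ring with no substituent. C1-C9 breaks and C3-C2 breaks. Every bond that gains order on the product side joins atoms that were already bonded, so no new pair of atoms is linked. C2-C9 rises to a triple bond. C1-C5 rises to a double bond, C7-C3 rises to a double bond, and C5-C7 drops to a single bond, reading furan in its alternating drawing. C2 bears the fluorophenyl ring, with the fluorine ortho to the ring carbon attached to C2. C9 bears one hydrogen. C1 and C3 each bear one hydrogen, and they end up as the two furan carbons next to oxygen. In this class one molecule becomes two; both reaction energies are differences between the separate, relaxed molecules of the two sides, product side less reactant side; the geometries, the harmonic frequencies and the energies all come from one level, B3LYP-D3(BJ)/def2-SVP in the gas phase; free energies are for ideal gases at 298.15 K, each species at 1 atm. This step's reaction energy: 13.5 kcal/mol in electronic energy, -3.1 kcal/mol in free energy; the correction is -16.6 kcal/mol. -14.1 kcal/mol is the entropy term by itself: splitting one molecule into two trades vibration for translation and rotation; beside the entropy term stands -2.5 kcal/mol of zero-point energy and thermal enthalpy. Taking every class together, over 8,144 computed steps in which one molecule becomes two, none larger than 24 non-hydrogen atoms, the correction has a median of -15.1 kcal/mol, and four in five lie between -17.1 kcal/mol and -13.3 kcal/mol; so a step of no known class is estimated by its electronic reaction energy less 15.1 kcal/mol, with 2.0 kcal/mol as the margin. That margin comes from the steps counted, most of which lose a small molecule, and does not hold for every class: many steps that split a molecule take off about 18 kcal/mol. For the 242 steps counted in this class alone the correction has a median of -15.6 kcal/mol and spans -17.3 kcal/mol to -14.8 kcal/mol in four cases of five; this step's own correction lies inside that range. The reaction energy in free energy of a further step of this class is estimated by its electronic reaction energy less 15.6 kcal/mol, the margin being 1.7 kcal/mol, that range's farthest reach from its median; what the margin covers is the correction's spread, not the error of a reaction energy. On this step the coarser rule gives -1.6 kcal/mol against -3.1 kcal/mol computed: 1.5 kcal/mol apart, inside the coarser rule's margin of 2.0 kcal/mol. By the class's rule the estimate is 13.5 kcal/mol less 15.6 kcal/mol, or -2.1 kcal/mol: a gap of 1.0 kcal/mol to the computed -3.1 kcal/mol, inside that rule's margin of 1.7 kcal/mol; of the two the class's rule lands nearer.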